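Question: which bonds change in the step drawn, and what does the calculation give for its barrier? In `CCC(=O)/[CH:3]=[CH:8]/[CH2:9][N+:4](C)(C)[O-:5]>>CCC(=O)[C@H:3]([CH:8]=[CH2:9])[O:5][N:4](C)C`, the groups on the reacting atoms can be read from the structures. The step drawn here, read from left to right, is a [2,3]-Meisenheimer rearrangement of an allylic amine oxide. In the reactant, C3 carries one hydrogen and a ketone carbonyl group that bears an ethyl group, and a trans double bond joins it to C8. C8 carries one hydrogen and the methylene carbon C9. C9 is bonded to N4, which bears two methyl groups and O5; N4 has a formal positive charge and O5 a formal negative charge. The new bond C3-O5 forms and the bond C9-N4 breaks. C3-C8 drops to a single bond, and C8-C9 rises to a double bond. In the product, C3 is a stereocentre holding hydrogen, the ketone carbonyl group, O5 and C8, C8 and C9 make up a terminal vinyl group, and both formal charges are gone. The transition state has the s-cis shape: the oxygen of the non-reacting carbonyl group on C3 lies on the same side of its bond to C3 as the double bond C3-C8. Barriers are told in electronic energy, at B3LYP-D3(BJ)/def2-SVP; no structure was relaxed in a solvent model: each such model acts on the gas-phase geometries as they are; every barrier is taken from the reactant at its lowest located minimum. The barrier of this step is 7.9 kcal/mol in the gas phase, 10.3 kcal/mol in a conductor-like polarizable continuum model of toluene, and the shift is +2.4 kcal/mol. In the class as counted, 45 steps, the median shift of the barrier is +2.4 kcal/mol; eight of ten lie between +1.0 kcal/mol and +3.2 kcal/mol; this step belongs to those counted and lies within that span. As for a further step of this class, the barrier in the gas phase plus 2.4 kcal/mol serves as the estimate of the one in the conductor-like model of toluene, plus or minus 1.4 kcal/mol, the span's greatest distance from the median; that margin is on the change of medium alone; at 1.4 kcal/mol the margin is over half of the median's 2.4 kcal/mol: the rule says which way the barrier shifts rather than how far. For the step at hand, 7.9 kcal/mol plus 2.4 kcal/mol gives 10.3 kcal/mol, the very value computed in the conductor-like model of toluene, to the tenth; had nothing been added, 2.4 kcal/mol would lie between the two. On the same geometries the more reliable ωB97M-V/def2-TZVP gives this step a gas-phase barrier of 19.6 kcal/mol.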